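At the bench I look at a scheme like this by checking what sits on the atoms that react: `C[N-:1][N+:8]#[C:7]C(F)(F)F.CS(=O)(=O)[C:4](C)=[CH2:9]>>CS(=O)(=O)[C@@:4]1(C)[N:1](C)[N:8]=[C:7](C(F)(F)F)[CH2:9]1`.

The step drawn here, read from left to right, is a 1,3-dipolar cycloaddition of a nitrile imine to an alkene.

The nitrile imine `C[N-:1][N+:8]#[C:7]C(F)(F)F` has a chain of three reacting atoms, C7, N8 and N1. A trifluoromethyl group sits on C7 at one end of that chain, and a methyl group sits on N1 at the other. N8 in the middle carries a formal positive charge, N1 carries a formal negative charge, and C7 and N8 are joined by a triple bond. The alkene `[CH2:9]=[C:4](C)S(C)(=O)=O` has its double bond between C4 and C9. C9 is a methylene end with two hydrogens. C4 carries a methyl group and a methylsulfonyl group, so it has no hydrogen. The sulfur of that group holds two oxygens and a second methyl group.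

The product `C[N:1]1[N:8]=[C:7](C(F)(F)F)[CH2:9][C@@:4]1(C)S(C)(=O)=O` is a single molecule with a five-membered ring made of C4, N1, N8, C7 and C9. Two bonds are new: C7-C9 joins the carbon bearing the trifluoromethyl group to the methylene end, and N1-C4 joins the methylated nitrogen to the carbon bearing the sulfonyl group. C9-C4 drops to a single bond, and C7-N8, a triple bond in the nitrile imine, is a double bond in the ring. Neither formal charge remains on the product side. C4 is now a ring carbon with four different groups on it, and the drawing gives it one definite configuration.

Energies, geometries and harmonic frequencies alike come from B3LYP-D3(BJ)/def2-SVP, gas phase; throughout this class two molecules become one; each reaction energy is the difference between the separate, relaxed molecules of the two sides: what the product side has, less what the reactant side has; free energies are for ideal gases at 298.15 K, each species at 1 atm. This step's reaction energy is -76.7 kcal/mol in electronic energy and -55.9 kcal/mol in free energy: a correction of +20.8 kcal/mol. The entropy term alone comes to +17.6 kcal/mol: the product is one molecule where two moved and turned freely, and that motion is now vibration; zero-point energy and thermal enthalpy make up the other +3.2 kcal/mol of the correction. Class aside, over 22,021 computed steps in which two molecules become one, none larger than 28 non-hydrogen atoms, around a median of +18.1 kcal/mol, four in five of the corrections lie from +16.1 kcal/mol to +19.7 kcal/mol; for a similar step of a class not counted here: add 18.1 kcal/mol to its electronic reaction energy; margin 2.0 kcal/mol. That count is mostly of cycloadditions, though, and a whole class of any kind can lie outside its margin, often at about 15 kcal/mol. In this class by itself 324 steps are counted: a median correction of +19.0 kcal/mol, with four in five from +18.1 kcal/mol to +20.4 kcal/mol; the step told here stands over that range. For a further step of the class: add 19.0 kcal/mol to its electronic reaction energy to obtain the one in free energy; margin 1.4 kcal/mol, that range's farthest reach from its median; what the margin covers is the correction's spread, not the error of a reaction energy. For this step the coarser estimate is -58.6 kcal/mol, the computed value -55.9 kcal/mol: 2.7 kcal/mol away, outside the coarser rule's margin of 2.0 kcal/mol. The class's rule on this step: -76.7 kcal/mol plus 19.0 kcal/mol gives -57.7 kcal/mol, 1.8 kcal/mol from the computed -55.9 kcal/mol, outside the class's margin of 1.4 kcal/mol; of the two the class's rule lands nearer.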